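Which groups sit on the reacting atoms of `CC[C@@:7]1(c2ccccc2OC)[CH2:3][C:6](=O)[O:2]1>>CC[C:7](c1ccccc1OC)=[O:2].O=[C:6]=[CH2:3]`? The step drawn here, read from left to right, is a [2+2] cycloreversion of a beta-lactone to a ketene and a carbonyl compound.

C7 carries an ethyl group and an ortho-methoxyphenyl group, the methoxy group standing on the ring carbon next to the one bonded to C7. C3 is a methylene carbon that bears two hydrogens and joins C6 to C7. C6 is a carbonyl carbon with an unlabelled oxygen double-bonded to it and a single bond to O2. O2 links C6 to C7 as the oxygen of the ester group.

What is each molecule? The reactant `CC[C@@:7]1(c2ccccc2OC)[CH2:3][C:6](=O)[O:2]1` is a lactone whose four-membered ring holds C7, C3, C6 and O2. C7 is its one stereocentre, drawn with a defined configuration. The product `CCC(=O)c1ccccc1OC` is an aryl ethyl ketone with no stereocentre. The other product, `[CH2:3]=[C:6]=O`, is the ketene, with C3 as its methylene end and C6 bonded to C3 and to the oxygen that was the lactone's carbonyl oxygen.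

Which bonds change between the labelled atoms? Two bonds break: C3-C7 and O2-C6. C7-O2 rises to a double bond. C7 is the carbonyl carbon of the ketone, and O2 its oxygen. C3-C6 rises to a double bond.

The structures are the gas-phase ones throughout, and a solvent model is laid on them in single-point calculations; each barrier stands above the reactant at its lowest located minimum; all barriers rest on electronic energies from B3LYP-D3(BJ)/def2-SVP. This step's barrier is 46.7 kcal/mol in a conductor-like polarizable continuum model of acetonitrile and 47.3 kcal/mol in the SMD (solvation model based on density) continuum model of acetonitrile: the change of model shifts the barrier by +0.6 kcal/mol. Taking the 167 counted steps of the class together, the median of the shifts is +0.5 kcal/mol, and +0.3 kcal/mol to +0.8 kcal/mol is the span of eight in ten; this step belongs to those counted and lies within that span. When a further step of the class is taken up, the estimate of the barrier in the SMD model of acetonitrile is the value in the conductor-like model of acetonitrile plus 0.5 kcal/mol; the margin that goes with the estimate is 0.3 kcal/mol, the farthest that the span runs from its median; the margin is as wide as the shift scatters in the class and says nothing of a model's accuracy; the margin of this class is larger than half of its median shift (0.3 kcal/mol against 0.5 kcal/mol): in eight of ten counted steps the barrier shifts the same way, by +0.3 kcal/mol at one end and +0.8 kcal/mol at the other. This step's barrier by the rule is 46.7 kcal/mol plus 0.5 kcal/mol, which is 47.2 kcal/mol, while the SMD model of acetonitrile gives 47.3 kcal/mol; the gap, 0.1 kcal/mol, lies inside the margin; had nothing been added, 0.6 kcal/mol would lie between the two. On the same geometries the more reliable ωB97M-V/def2-TZVP puts this step's gas-phase barrier 7.7 kcal/mol higher than B3LYP-D3(BJ)/def2-SVP does.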